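On the reacting atoms the drawing shows bromine and two oxygens at boron, and one hydrogen at each alkyne carbon: `[CH:8]#[CH:9].c1ccc2c(c1)O[B:4]([Br:1])O2>>c1ccc2c(c1)O[B:4](/[CH:8]=[CH:9]\[Br:1])O2`.

The step drawn here, read from left to right, is a haloboration of an alkyne, boron and the halogen adding to one side over four centres.

What are the two molecules? The first, `[CH:8]#[CH:9]`, is ethyne, with C8 and C9 joined by a triple bond. The other, `[Br:1][B:4]1Oc2ccccc2O1`, holds a five-membered ring of boron, two oxygens and two carbons, and those two carbons also belong to a benzene ring. Its boron atom, B4, carries Br1 outside that ring.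

Which bonds change between the labelled atoms? Two bonds form and one breaks: C8-B4 forms at one end of the triple bond, C9-Br1 forms at the other end, and B4-Br1 breaks.

What does the product hold that is new? In `[Br:1]/[CH:9]=[CH:8]\[B:4]1Oc2ccccc2O1`, C8-C9 is a double bond, with B4 on C8 and Br1 on C9, drawn on the same side of it.

Electronic energies in the gas phase, barriers from the separated molecules; both levels on geometries from B3LYP-D3(BJ)/def2-SVP.

At B3LYP-D3(BJ)/def2-SVP this step's barrier is 23.4 kcal/mol, at B3LYP-D3(BJ)/def2-TZVP 26.8 kcal/mol: a move by +3.4 kcal/mol.

In its class 87 steps are computed alike, median move +4.1 kcal/mol; eight of ten are found in the span from +2.8 kcal/mol to +5.2 kcal/mol: this step lies inside that span.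

Take the barrier at B3LYP-D3(BJ)/def2-SVP of a next step computed alike and add the median of its class; the barrier at B3LYP-D3(BJ)/def2-TZVP should lie within 1.3 kcal/mol of that: for eight of ten or more of the counted steps the allowance was enough.

The bare distance between this step's two barriers is 3.4 kcal/mol; adding the median gives 27.5 kcal/mol and leaves 0.7 kcal/mol: within the allowance.

This step is itself among the 87 steps counted.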